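I begin with what sits around the reacting atoms in `[H]/[N:9]=[N:5]\N(N)[C:3](=C)[CH:1](C)C`. C1 is the central carbon of an isopropyl group: two methyl groups and one hydrogen. It is bonded to C3. C3 also carries a terminal methylene group through a double bond, and it is bonded to a nitrogen that bears an amino group. That same nitrogen is bonded to N5. N5 is doubly bonded to N9, and N9 carries one hydrogen.

Now the product, `C=[C-:3][N+](=[NH2+])[N:5]([NH-:9])[CH:1](C)C`. Here C1 sits on N5. C3 is drawn with a negative formal charge, N9 with another, and the middle nitrogen and its former amino nitrogen are each drawn with a positive one. I commit to the bookkeeping. C1-N5 forms. C1-C3 breaks. The reacting atoms make a ring of four: C1, C3, the middle nitrogen, N5. It is one molecule on each side.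

What would one expect from the drawings alone? The forecaster reasoned that an alkyl group has nothing to support a bridging position in a four-membered ring, so that such a shift should be costly. The forecaster judged the charge-separated product to be very unfavourable without a surrounding medium. It reasoned that the transition state should therefore look like the product. The forecaster pictured the migrating carbon almost equally distant from both partners, and it thought the carbon would sit somewhat closer to nitrogen. The forecaster concluded that the forming bond would be the further advanced of the two. The barrier was expected to combine the cost of the shift with the energy of the product.

Now the geometry. How long are the two bonds at the saddle point? The calculation gives C1-N5 at 2.18 Å and C1-C3 at 2.63 Å at the transition state. On the forming bond: the forecast of 2.05 Å for C1-N5 is 0.13 Å shorter than the calculated value and counts as a hit. On the breaking bond: the forecast of 2.15 Å for C1-C3 is 0.48 Å shorter than the calculated value.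

Distances are one thing. I want bond orders too, and I fix the terms: by bond order is meant the Wiberg bond order in the IAO basis, by charge the IAO charge, at B3LYP-D3(BJ)/def2-SVP on the data set's geometries. The calculation gives C1-N5 with a bond order of 0.28 at the transition state and C1-C3 with a bond order of 0.34. On how far each has come: C1-N5 has made 31% of its change in bond order, and C1-C3 has made 65% of its change in bond order. On the two changing bonds: the blind forecast that C1-N5 would be further along than C1-C3 at the transition state does not hold: at the transition state, C1-C3 is further along than C1-N5. The nitrogen-nitrogen double bond is the third item, and the calculation gives N5-N9 with a bond order of 1.76 at the transition state. Where does the saddle point stand between the two sides? On average the two forming and breaking bonds stand at 48% of their change in bond order, and the saddle point is central.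

Where is the charge in this picture? The product drawing puts a negative formal charge on C3. The calculation gives a charge of -0.25 e on C3 at the transition state, next to a charge of 0.06 e on C1 and a charge of 0.08 e on N5.

Only now the energies. The convention comes before them: the level is B3LYP-D3/TZVP in the gas phase and the energies are given in electronic energy, unless something else is named; a barrier is counted from the reactant as the data set optimised it on its own. The RGD1 data set reports no path followed from this saddle point at a DFT level; it assigned the saddle point to this reaction with a trained classifier; the energies, at B3LYP-D3/TZVP, are the set's own, and the bond orders and charges are ours, at B3LYP-D3(BJ)/def2-SVP on the set's geometries. How high is the climb? The calculation gives a barrier of 91.4 kcal/mol in electronic energy at B3LYP-D3/TZVP in the gas phase (above the reactant as the data set optimised it on its own). On the barrier: the blind forecast of 52.0 kcal/mol for the barrier in electronic energy at B3LYP-D3/TZVP in the gas phase (above the reactant as the data set optimised it on its own) lies 39.4 kcal/mol under the calculated value. How do the two sides compare? The calculation gives a reaction energy in electronic energy at B3LYP-D3/TZVP in the gas phase (between the molecules of the two sides, each as the data set optimised it on its own) that comes to 63.7 kcal/mol. That leaves the way back, for which the calculation gives a reverse barrier in electronic energy at B3LYP-D3/TZVP in the gas phase (above the product as the data set optimised it on its own) that comes to 27.8 kcal/mol.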